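Let us put it on the board: `C/[CH:4]=[N+:7](/C)[O-:2].CCC(=O)/[CH:9]=[CH:6]\C>>CCC(=O)[C@@H:9]1[C@H:4](C)[N:7](C)[O:2][C@@H:6]1C`. C4 carries a methyl group and a double bond to N7. N7 carries a second methyl group and O2, which bears the negative charge. In the other partner C9 carries the propanoyl group, C6 carries a methyl group, and these two carbons share the double bond. As drawn, from left to right, this step is a 1,3-dipolar cycloaddition of a nitrone to an alkene. C4-C9 forms, O2-C6 forms, C4-N7 drops to a single bond and C9-C6 drops to a single bond. The product on the right is a ring of five atoms. The transition state we follow is exo, with the propanoyl carbonyl group s-cis to the C9-C6 double bond.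

What should we expect from these structures alone? The forecaster reasoned that the ketone next to C9 lowered the empty orbital of the alkene and made it a good acceptor for the nitrone. The forecaster expected the methyl groups on C6 and C4 to raise the barrier again. For the energy of the whole step, the forecaster reasoned that two pi bonds were traded for two sigma bonds. It expected lost conjugation, lost delocalization in the nitrone and the cost of the new ring to pay some of that back. The forecaster concluded that the step should release energy.

Now we need an energy. Here the level is ωB97M-V/def2-TZVP//B3LYP-D3(BJ)/def2-SVP in the gas phase, energies are told in electronic energy and a barrier is measured from the separated molecules, save where something else is named. The calculation gives a 10.8 kcal/mol barrier at ωB97M-V/def2-TZVP//B3LYP-D3(BJ)/def2-SVP in the gas phase, in electronic energy, above the separated molecules. The blind forecast of 14.0 kcal/mol for the barrier in electronic energy above the separated molecules at ωB97M-V/def2-TZVP//B3LYP-D3(BJ)/def2-SVP in the gas phase lies 3.2 kcal/mol over the calculated value.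

That count starts from the separated molecules. The path itself starts at a minimum of its own, and here the climb comes to a 16.1 kcal/mol barrier at ωB97M-V/def2-TZVP//B3LYP-D3(BJ)/def2-SVP in the gas phase, in electronic energy, above the complex of the two partners. Counted from the complex of the two partners the barrier in electronic energy at B3LYP-D3(BJ)/def2-SVP in the gas phase is 7.9 kcal/mol higher than counted from the separated molecules. One caution: in a basis of this size each partner borrows the other's basis functions once the two are close, which lowers the complex and the transition state by a few kcal/mol against the separated molecules (basis-set superposition).

Next we turn to the level of theory. With the saddle point and the minima on both sides kept as optimised at B3LYP-D3(BJ)/def2-SVP, the barrier in electronic energy above the separated molecules in the gas phase comes to 6.5 kcal/mol at B3LYP-D3(BJ)/def2-SVP, 5.9 kcal/mol at B3LYP-D3(BJ)/6-31G(d), 11.4 kcal/mol at B3LYP-D3(BJ)/def2-TZVP and 10.8 kcal/mol at ωB97M-V/def2-TZVP. Two comparisons with the level of the geometries belong on the board. First, set against B3LYP-D3(BJ)/def2-SVP, B3LYP-D3(BJ)/def2-TZVP//B3LYP-D3(BJ)/def2-SVP raises the barrier, counted from the separated molecules, by 4.9 kcal/mol; both barriers are in electronic energy in the gas phase. Second, set against B3LYP-D3(BJ)/def2-SVP, B3LYP-D3(BJ)/6-31G(d)//B3LYP-D3(BJ)/def2-SVP moves the barrier, counted from the separated molecules, by 0.6 kcal/mol: the two values count as about the same; both barriers are in electronic energy in the gas phase.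

Last, we surround the molecules with a continuum. With acetonitrile, going from the gas phase to a conductor-like polarizable continuum model of acetonitrile at B3LYP-D3(BJ)/def2-SVP, in electronic energy, raises the barrier, counted from the separated molecules, by 2.5 kcal/mol, and going from the gas phase to the SMD (solvation model based on density) continuum model of acetonitrile at B3LYP-D3(BJ)/def2-SVP, in electronic energy, raises the barrier, counted from the separated molecules, by 2.6 kcal/mol. With toluene, going from the gas phase to a conductor-like polarizable continuum model of toluene at B3LYP-D3(BJ)/def2-SVP, in electronic energy, raises the barrier, counted from the separated molecules, by 1.4 kcal/mol, and going from the gas phase to the SMD (solvation model based on density) continuum model of toluene at B3LYP-D3(BJ)/def2-SVP, in electronic energy, raises the barrier, counted from the separated molecules, by 2.3 kcal/mol.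

And where does the step lead? The two sides show a reaction energy of -30.1 kcal/mol at ωB97M-V/def2-TZVP//B3LYP-D3(BJ)/def2-SVP in the gas phase, in electronic energy, between the separate, relaxed molecules of the two sides. The path shows a reaction energy of -22.0 kcal/mol at ωB97M-V/def2-TZVP//B3LYP-D3(BJ)/def2-SVP in the gas phase, in electronic energy, between the minima at the two ends of the path. The geometries' own level shows a reaction energy of -14.6 kcal/mol at B3LYP-D3(BJ)/def2-SVP in the gas phase, in electronic energy, between the minima at the two ends of the path. The blind forecast of -26.0 kcal/mol for the reaction energy in electronic energy between the separate, relaxed molecules of the two sides at ωB97M-V/def2-TZVP//B3LYP-D3(BJ)/def2-SVP in the gas phase lies 4.1 kcal/mol over the calculated value.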